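Student: In `[CH:6]#[N+:4][S-:2].C/[CH:7]=[N:8]/c1ccccc1>>C[C@H:7]1[S:2][N:4]=[CH:6][N:8]1c1ccccc1`, which bonds have to be made and broken, and what stands at the atoms that react?

Tutor: Two bonds have to be made, C6-N8 and S2-C7, and no atom leaves its partner. The step drawn here, read from left to right, is a 1,3-dipolar cycloaddition of a nitrile sulfide to an imine. Take the left side atom by atom. The nitrile sulfide is a chain of three heavy atoms: C6 carries one hydrogen and a triple bond to N4, N4 bears a formal plus charge, and S2 at the other end bears a formal minus charge. The imine has a double bond between C7 and N8; C7 carries a methyl group and a hydrogen, and N8 carries a phenyl ring. The right side is one molecule with no formal charges, built on a five-membered ring of two carbons, two nitrogens and one sulfur. There, C6-N4 drops to a double bond and N8-C7 drops to a single bond. N8 has three single bonds, to C6, to C7 and to the phenyl ring. C7 holds four different substituents, namely the methyl group, a hydrogen, S2 and N8, and the product is drawn with one configuration at that centre.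

Reaction energies are differences between the separate, relaxed molecules of the two sides; both levels are run on one set of geometries, from B3LYP-D3(BJ)/def2-SVP; electronic energies in the gas phase are used throughout. From B3LYP-D3(BJ)/def2-SVP to ωB97M-V/def2-TZVP this step's reaction energy goes from -44.6 kcal/mol to -49.1 kcal/mol: the reaction energy shifts by -4.5 kcal/mol. Over 69 counted steps of this class, the shift has its median at -5.4 kcal/mol; -6.8 kcal/mol to -4.4 kcal/mol holds eight of ten; among those counted, this step lies inside that span. As to a further step of the class, the class's rule gives its reaction energy at ωB97M-V/def2-TZVP as the one at B3LYP-D3(BJ)/def2-SVP less 5.4 kcal/mol, usually to within 1.4 kcal/mol, as far as that span reaches from the median; the margin tells how well the one level can stand in for the other in this class, not how accurate either is. On this step: -44.6 kcal/mol less 5.4 kcal/mol gives -50.0 kcal/mol, against -49.1 kcal/mol at ωB97M-V/def2-TZVP; 0.9 kcal/mol apart, inside the margin.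

How often such an estimate holds was counted on some computed cases of the class; for further cases it may hold less often.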